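Which bonds have to change in `C1CO[B:8]([CH2:6][CH:9]=[CH2:1])O1.C1C[C:2](=[O:4])C1>>C1C[C:2]([CH2:1][CH:9]=[CH2:6])([O:4][B:8]2OCCO2)C1`? C1-C2 and B8-O4 have to form, and C6-B8 has to break. C1-C9 drops to a single bond, C9-C6 rises to a double bond, and O4-C2 drops to a single bond. On the left the allyl group is bound to boron through C6; on the right it is bound to C2 through C1. The carbon C2 stands in a four-membered ring as drawn and stays in that ring on the right, and B8 stays in its five-membered ring. As drawn, from left to right, this step is an allylboration of a ketone with two like groups, in which the allyl group passes to the carbonyl carbon over a ring of six as boron passes to oxygen, giving a boron alkoxide.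

What has to be known about the geometry? The saddle point and the minima on both sides were optimised at B3LYP-D3(BJ)/def2-SVP in the gas phase, and at the saddle point the reacting atoms form a ring of six atoms, a chair. Every other level named here is a single point on those geometries.

A careful reader now has two questions. What does each of the other levels do to the barrier of this step, and what number does each level then give? For all that comes next, barriers are counted from the separated molecules; unless something else is named they are given in electronic energy, in the gas phase, at B3LYP-D3(BJ)/def2-SVP.

Does a change of basis set count for anything here? In electronic energy in the gas phase, the change from B3LYP-D3(BJ)/def2-SVP to B3LYP-D3(BJ)/6-31G(d)//B3LYP-D3(BJ)/def2-SVP moves the barrier, counted from the separated molecules, by 0.8 kcal/mol, which counts as about the same. What does a new functional, with a new basis set, do? In electronic energy in the gas phase, the change from B3LYP-D3(BJ)/def2-SVP to M06-2X/6-311+G(d,p)//B3LYP-D3(BJ)/def2-SVP raises the barrier, counted from the separated molecules, by 2.9 kcal/mol. Within that same functional the basis set can be changed once again. In electronic energy in the gas phase, the change from B3LYP-D3(BJ)/def2-SVP to M06-2X/def2-TZVP//B3LYP-D3(BJ)/def2-SVP raises the barrier, counted from the separated molecules, by 3.0 kcal/mol. Two levels remain to be tested. In electronic energy in the gas phase, the change from B3LYP-D3(BJ)/def2-SVP to ωB97M-V/def2-TZVP//B3LYP-D3(BJ)/def2-SVP raises the barrier, counted from the separated molecules, by 5.1 kcal/mol. The one level left gets the same test: in electronic energy in the gas phase, the change from B3LYP-D3(BJ)/def2-SVP to ωB97X-D/def2-TZVP//B3LYP-D3(BJ)/def2-SVP raises the barrier, counted from the separated molecules, by 8.3 kcal/mol.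

A shift alone leaves the barrier itself unstated, and a sceptic asks for that as well. Taken in the same order of levels, the barrier in electronic energy above the separated molecules in the gas phase, always with the saddle point and the minima on both sides as optimised at B3LYP-D3(BJ)/def2-SVP, comes to 3.3 kcal/mol at B3LYP-D3(BJ)/def2-SVP, 4.1 kcal/mol at B3LYP-D3(BJ)/6-31G(d), 6.2 kcal/mol at M06-2X/6-311+G(d,p), 6.3 kcal/mol at M06-2X/def2-TZVP, 8.4 kcal/mol at ωB97M-V/def2-TZVP and 11.6 kcal/mol at ωB97X-D/def2-TZVP.

And the two ends of the path: what separates them at each level? The geometry's own level yields a reaction energy in electronic energy between the separate, relaxed molecules of the two sides at B3LYP-D3(BJ)/def2-SVP in the gas phase that comes to -39.4 kcal/mol. The other basis set brings a reaction energy in electronic energy between the separate, relaxed molecules of the two sides at B3LYP-D3(BJ)/6-31G(d)//B3LYP-D3(BJ)/def2-SVP in the gas phase that comes to -38.5 kcal/mol. Next stands a reaction energy in electronic energy between the separate, relaxed molecules of the two sides at M06-2X/6-311+G(d,p)//B3LYP-D3(BJ)/def2-SVP in the gas phase that comes to -40.2 kcal/mol. The calculation then has a reaction energy in electronic energy between the separate, relaxed molecules of the two sides at M06-2X/def2-TZVP//B3LYP-D3(BJ)/def2-SVP in the gas phase that comes to -40.9 kcal/mol. After it comes a reaction energy in electronic energy between the separate, relaxed molecules of the two sides at ωB97M-V/def2-TZVP//B3LYP-D3(BJ)/def2-SVP in the gas phase that comes to -37.7 kcal/mol. The series ends with a reaction energy in electronic energy between the separate, relaxed molecules of the two sides at ωB97X-D/def2-TZVP//B3LYP-D3(BJ)/def2-SVP in the gas phase that comes to -35.0 kcal/mol.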